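`CC(=O)[N-:7]/[N+:9](C)=[N:5]/C(F)(F)F.FC(F)[C:2]#[CH:6]>>CC(=O)[N:7]1[N:9](C)[N:5](C(F)(F)F)[CH:6]=[C:2]1C(F)F`

`CC(=O)[N-:7]/[N+:9](C)=[N:5]/C(F)(F)F.FC(F)(F)[C:2]#[CH:6]>>CC(=O)[N:7]1[N:9](C)[N:5](C(F)(F)F)[CH:6]=[C:2]1C(F)(F)F`

One class holds both reactions shown: taken from left to right as drawn, either one is a 1,3-dipolar cycloaddition of an azimine to an alkyne.

The difluoromethyl member and the trifluoromethyl member differ in a single group, the one on C2: a difluoromethyl group in the difluoromethyl member, a trifluoromethyl group in the trifluoromethyl member. On the left-hand side of each reaction stand two separate molecules. One is the same open-chain azimine in both members, a chain of three nitrogen atoms: N7 carries an acetyl group and a formal negative charge, N9 carries a methyl group and a formal positive charge, and N5 carries a trifluoromethyl group and is doubly bonded to N9. The other is a terminal alkyne, in which C6 bears hydrogen and C2 bears the varied group. On the right-hand side of each reaction stands one neutral molecule with a five-membered ring of the atoms N7, N9, N5, C6 and C2. The right-hand side has two bonds that the left-hand side lacks: N5-C6 forms, and N7-C2 forms. No drawn bond breaks. N5-N9 drops to a single bond, and C6-C2, a triple bond on the left-hand side, is a double bond on the right-hand side. The formal charges on N7 and N9 are gone. The varied group sits directly on C2, an atom whose bonds change: on the left-hand side C2 is an alkyne carbon, on the right-hand side a ring carbon bonded to N7 and C6.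

For both members the reaction energy is taken between the separate, relaxed molecules of the two sides, right-hand side less left-hand side; in the solvent model no structure is relaxed again: reactants and products stand as optimised in the gas phase; the level B3LYP-D3(BJ)/def2-SVP and electronic energy are common to the four reaction energies; which member has the lower, that is the more negative, reaction energy is said only for differences above 1.0 kcal/mol. Taken in the gas phase, the reaction energy is -72.2 kcal/mol in the difluoromethyl member's case and -69.0 kcal/mol in the trifluoromethyl member's; the difluoromethyl member's reaction energy is the lower of the two, by 3.2 kcal/mol. The reaction energies in a conductor-like polarizable continuum model of toluene are -69.1 kcal/mol (the difluoromethyl member) and -67.0 kcal/mol (the trifluoromethyl member); the two differ by 2.1 kcal/mol, with the difluoromethyl member the lower. The trifluoromethyl member's reaction energy less the difluoromethyl member's equals the energy of an exchange on paper, in which the trifluoromethyl member's reaction runs forwards and the difluoromethyl member's backwards. The difluoromethyl member's reaction energy shifts by +3.1 kcal/mol between the gas phase and the conductor-like model of toluene; the trifluoromethyl member's shifts by +2.0 kcal/mol; the difference between the two changes by 1.1 kcal/mol, from +3.2 kcal/mol to +2.1 kcal/mol. The count for this class covers 570 pairs built from 377 reactions: this change of medium shifts a reaction energy by 3.7 kcal/mol and the difference within a pair by 0.8 kcal/mol, median sizes; in eight pairs out of ten the difference changes by at most 1.7 kcal/mol; a lower member can be named in the gas phase in 447 pairs: in the conductor-like model of toluene the same member is lower in 423, the other in none, and the call is too close in 24; this pair was itself counted. Looking ahead to the next pair of this class, no correction is applied: the difference in the gas phase is taken over in the conductor-like model of toluene, and eight times out of ten that misses by 1.7 kcal/mol or less; of the 447 ranked pairs the ranking survives in 423; for a single reaction energy the median shift is 3.7 kcal/mol, two times the difference's 0.8 kcal/mol or more; what is measured is the change of medium, not the error of the continuum model. This pair's own difference changes by 1.1 kcal/mol between the two settings, within the rule's 1.7 kcal/mol; and the difluoromethyl member keeps the lower reaction energy from the gas phase to the conductor-like model of toluene.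

How often such an estimate holds was counted on some computed cases of the class; for further cases it may hold less often.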